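`Clc1ccc([CH2:2][C:6]Cl)cc1`

Student: Can you walk me through how H2 gets from C2 over to C6 in this carbene?

Tutor: Let's stand at the reactant end of the path, where every bond is as drawn on the left, and read the structures. Here is the step: `Clc1ccc([CH2:2][C:6]Cl)cc1>>Clc1ccc(/[CH:2]=[CH:6]/Cl)cc1`. On the left, C6 carries two bonds, one to a chlorine atom and one to C2, and it has no hydrogen. C2 holds the six-membered ring, which has a second chlorine on the ring carbon opposite the point of attachment, and it also holds two hydrogens, one of them named H2.

As drawn, from left to right, this step is a 1,2-shift of hydrogen in a singlet carbene.

Now read the right side. The former H2 stands on C6, C2 keeps its other hydrogen and the ring, C6 keeps its chlorine, and a double bond joins C2 and C6. The ring and its chlorine are drawn alike on both sides, so the change is confined to three atoms: C2, C6 and H2. Two bonds are drawn as changing: H2-C6 forms and H2-C2 breaks. In the same step, C2-C6 rises to a double bond.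

H2 has to pass from one carbon to its neighbour. In the left structure it is bonded to C2 and in the right one to C6. Two conventions come in here. The bond orders are of Wiberg's kind, in the IAO basis. Unless something else is named, barriers are counted from the minimum at the reactant end of the path and given in electronic energy, in the gas phase, at B3LYP-D3(BJ)/def2-SVP.

Look at H2 and its two carbons, C2 and C6. Once 5% of the stretch of the path in which the bonds change lies behind, the electronic energy at B3LYP-D3(BJ)/def2-SVP in the gas phase has come to 2.2 kcal/mol above the minimum at the reactant end of the path; H2-C6 measures 1.80 Å (bond order 0.11), H2-C2 measures 1.14 Å (0.79).

Where does the transition state lie? The transition state is reached at 49% of the stretch of the path in which the bonds change. The two forming and breaking bonds have made 42% of their change in bond order at the transition state, on average: by that measure (under 40% early, over 60% late) it is central; where it lies on the way, in per cent of the stretch, is another measure.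

How high is the barrier at that point? The calculation gives a barrier of 7.7 kcal/mol in electronic energy above the minimum at the reactant end of the path at B3LYP-D3(BJ)/def2-SVP in the gas phase, and beside it stands a barrier of 8.2 kcal/mol in electronic energy above the minimum at the reactant end of the path at ωB97M-V/def2-TZVP//B3LYP-D3(BJ)/def2-SVP in the gas phase.

Turn again to H2, and read its distances to C6 and to C2 on the other side of the transition state. Once 88% of the stretch of the path in which the bonds change lies behind, the electronic energy at B3LYP-D3(BJ)/def2-SVP in the gas phase has come to 12.0 kcal/mol below the minimum at the reactant end of the path; H2-C6 measures 1.16 Å (bond order 0.84), H2-C2 measures 1.66 Å (0.09).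

The path goes on beyond the point at 88% of that stretch: the energy there is still 52.9 kcal/mol above the minimum at the product end of the path. For the step, the calculation finds a reaction energy of -64.9 kcal/mol in electronic energy between the minima at the two ends of the path at B3LYP-D3(BJ)/def2-SVP in the gas phase.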